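`NC(N)C[CH3:1].O=[C:4]=[O:9]`

C1-C4 and O9-H1 have to be made and C1-H1 has to be broken in this reaction: `NC(N)C[CH3:1].O=[C:4]=[O:9]>>NC(N)C[CH2:1][C:4](=O)[OH:9]`. Its class: steps of two public data sets, computed anew, in which bonds between the same elements form, break and change their order in the same pattern.

The left side holds two small molecules. The first, `[CH3:1]CC(N)N`, is a three-carbon chain. One end of that chain is a carbon bearing two amino groups and one hydrogen; the middle carbon is a methylene; the other end is the methyl carbon C1, and H1 is one of its three hydrogens. The second molecule, `O=[C:4]=[O:9]`, is carbon dioxide: the central carbon C4 carries two doubly bound oxygens, and O9 is one of them. The drawing shows no base, acid or metal, and no third molecule.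

C1 carries carbon and hydrogen alone, and the two amino groups stay on their own carbon, untouched. The hydrogen H1 leaves C1 and ends on O9, so C1-H1 breaks and O9-H1 forms. C1 gains C4 as a neighbour through the new bond C1-C4. The C4-O9 bond drops to a single bond, while the other oxygen on C4 keeps its double bond. All of this happens in the same step, and at the saddle point the reacting atoms C1, C4, O9 and H1 form a ring of four atoms.

The product, `NC(N)C[CH2:1][C:4](=O)[OH:9]`, is new at one end: C1 is now a methylene joined to C4, C4 is the carbon of a carboxylic acid, and O9 is its hydroxyl oxygen, carrying the former H1.

Both barriers are electronic energies in the gas phase, counted from the separated molecules, on geometries from B3LYP-D3(BJ)/def2-SVP. 77.5 kcal/mol at M06-2X/def2-TZVP, 77.4 kcal/mol at ωB97M-V/def2-TZVP: this step's barrier moves by -0.1 kcal/mol between the two. Over 89 steps of the class, computed alike, that change has a median of +0.6 kcal/mol; its middle eight tenths run from -0.9 kcal/mol to +1.2 kcal/mol: this step lies inside that span. A next step of this class computed alike: its barrier at M06-2X/def2-TZVP plus the class's median, give or take 1.5 kcal/mol, is what to expect at ωB97M-V/def2-TZVP: it held in eight of ten or more of these steps. For this step the sum is 78.1 kcal/mol and the barrier at ωB97M-V/def2-TZVP 77.4 kcal/mol: 0.7 kcal/mol apart, within the allowance; with nothing added the two barriers lie 0.1 kcal/mol apart; this step is one of the 89 steps counted.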